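Read as drawn, the reacting atoms of `N#C[C@H:9]1[C:1](=O)[CH:3]=[C:8]1F>>N#C/[CH:9]=[C:8](/F)[CH:3]=[C:1]=O` carry a cyano group, a fluorine atom and a carbonyl oxygen. The step drawn here, read from left to right, is an electrocyclic ring opening of a cyclobutenone to a vinylketene. The reactant is a neutral molecule built on a four-membered ring of carbon atoms. Going round the ring, C9 is joined to C1, C1 to C3, C3 to C8, and C8 back to C9. C1 is the carbonyl carbon and carries the oxygen through a double bond. C3 bears one hydrogen and is linked to C8 by the ring's carbon-carbon double bond. C8 bears the fluorine atom. C9 bears the cyano group and one hydrogen, and it is the one stereocentre of the reactant, drawn with a defined configuration. The carbon with the cyano group thus stands between the carbonyl carbon and the carbon with the fluorine atom. The step opens the ring at one place: C1-C9 breaks, and no new bond between atoms forms. The three other ring bonds change their order. C1-C3 rises to a double bond, C8-C9 rises to a double bond, and C3-C8 drops to a single bond. The two hydrogen atoms, the fluorine atom, the cyano group and the oxygen stay on the carbon atoms that held them. What is new in the product `N#C/[CH:9]=[C:8](/F)[CH:3]=[C:1]=O` is an open chain of the same four carbon atoms with two new double bonds: C1 now bears the oxygen in a ketene unit, with double bonds on both sides, and C9, the former stereocentre, is now a doubly bonded alkene carbon. In this class one molecule passes through the saddle point; level, geometries and harmonic frequencies: B3LYP-D3(BJ)/def2-SVP, gas phase; both barriers count from the reactant at its lowest located minimum. Zero-point energy is what a molecule's vibrations keep at absolute zero; a barrier takes in its change from starting point to saddle point. This reaction's barrier: 17.6 kcal/mol in electronic energy, 16.1 kcal/mol with zero-point energy; the correction is -1.5 kcal/mol. Over 606 counted reactions of the class: a median of -1.7 kcal/mol, -1.9 kcal/mol to -1.5 kcal/mol for four in five. A margin of 0.2 kcal/mol around the electronic barrier less 1.7 kcal/mol took in at least four in five of these reactions: keep it for a further reaction. 17.6 kcal/mol less 1.7 kcal/mol leaves 15.9 kcal/mol; computed: 16.1 kcal/mol; the gap, 0.2 kcal/mol, lies inside the margin.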